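The bonds to make and break in `C[C:8]([CH3:3])=[CH:10][N-:1][N+:9]#[C:4]c1cccc(F)c1>>C[C:8](=[CH2:3])/[CH:10]=[N:1]\[N:9]=[CH:4]\c1cccc(F)c1` are both bonds to H3: H3-C4 forms and H3-C3 breaks. The step drawn here, read from left to right, is a [1,6] shift of hydrogen from a methyl group, cis to the dipole on the far carbon of the vinyl group, to the nitrile carbon of an N-vinyl nitrile imine, giving an azine. This shift is one of two rival steps of this nitrile imine, and this calculation does not show it to beat the other, ring closure to a 4H-pyrazole. On the left stands a neutral molecule with two formal charges: N1 carries the minus and N9 the plus. N9 is tied to C4 by a triple bond, and C4 carries a meta-fluorophenyl group and no hydrogen. N1 is bonded to C10, a vinyl carbon with one hydrogen, and C10 is double-bonded to C8. C8 carries two methyl groups; C3 is the carbon of one of them, with H3 among its three hydrogens. On the right both formal charges are gone. C3 is a methylene end with two hydrogens, and C3-C8 rises to a double bond. C8-C10 drops to a single bond, and C10-N1 rises to a double bond. N9-C4, drawn triple on the left, is drawn double here, and C4 bears the former H3 beside its aryl ring. Gas phase, electronic energies, barriers from the reactant at its lowest located minimum; the geometries come from B3LYP-D3(BJ)/def2-SVP. From B3LYP/def2-SVP to B3LYP-D3(BJ)/def2-SVP this step's barrier goes from 28.3 kcal/mol to 25.1 kcal/mol: by -3.2 kcal/mol. In its class 99 steps are computed alike, median move -2.5 kcal/mol; eight of ten moves range from -3.3 kcal/mol to -0.9 kcal/mol: this step lies inside that span. The class's median added to the barrier at B3LYP/def2-SVP estimates the barrier at B3LYP-D3(BJ)/def2-SVP for a next step computed alike, 1.6 kcal/mol being the allowance: it held in eight of ten or more of these steps. By themselves this step's two barriers differ by 3.2 kcal/mol; with the median added the sum reads 25.8 kcal/mol and misses by 0.7 kcal/mol: within the allowance. This step does not belong to the 99 steps counted.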